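`CC(C)(C)[C@@H:1]1[CH:6]=[CH:9][CH2:7][S@@:4](=O)[O:8]1`

Two bonds have to break, C7-S4 and C1-O8, in this step: `CC(C)(C)[C@@H:1]1[CH:6]=[CH:9][CH2:7][S@@:4](=O)[O:8]1>>CC(C)(C)/[CH:1]=[CH:6]\[CH:9]=[CH2:7].O=[S:4]=[O:8]`.

As drawn, from left to right, this step is a retro-hetero-Diels-Alder loss of sulfur dioxide from a sultine to a diene.

Left side, one molecule: the sultine, a six-membered ring that runs C1, C6, C9, C7, S4, O8 and back to C1. C6 and C9 share the one carbon-carbon double bond of the ring. C1 carries one hydrogen and a tert-butyl group, and it is bonded to O8. C7 is a methylene between C9 and S4. S4 is bonded to C7 and O8 in the ring, and a second oxygen, unlabelled, is double-bonded to it. C1 and S4 are both drawn as stereocentres.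

Right side, two separate molecules. One is the diene, the open chain C1, C6, C9, C7. The other is sulfur dioxide, with S4 holding O8 and the unlabelled oxygen.

New on the product side: C6-C1 rises to a double bond, C7-C9 rises to a double bond, and O8-S4 rises to a double bond. C9-C6 drops to a single bond. The tert-butyl group on C1 and the carbon C9 stand on the same side of the C1-C6 double bond.

The geometries come from B3LYP-D3(BJ)/def2-SVP and stay the same at both levels; electronic energies in the gas phase are used throughout; by reaction energy is meant the difference between the separate, relaxed molecules of the two sides.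

From B3LYP/def2-SVP to B3LYP-D3(BJ)/def2-SVP this step's reaction energy goes from 12.6 kcal/mol to 20.0 kcal/mol: a shift of +7.4 kcal/mol.

Among the 326 steps counted for this class, the shift has a median of +7.7 kcal/mol, eight of ten from +6.0 kcal/mol to +8.9 kcal/mol; among those counted, this step lies inside that span.

As to a further step of the class, its reaction energy at B3LYP/def2-SVP plus 7.7 kcal/mol stands for the one at B3LYP-D3(BJ)/def2-SVP, give or take 1.7 kcal/mol, as far as that span reaches from the median; what the margin covers is the shift's spread among the counted steps, not the error of either level.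

For this step the rule yields 12.6 kcal/mol plus 7.7 kcal/mol, that is 20.3 kcal/mol; the value computed at B3LYP-D3(BJ)/def2-SVP is 20.0 kcal/mol, 0.3 kcal/mol away, inside the margin. The def2-SVP basis is too small for the bonds of oxidised sulfur. This step's reaction energy is better taken from ωB97M-V/def2-TZVP, which on the same geometries gives +14.7 kcal/mol.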